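How high is the barrier when the methyl-bearing benzene ring on this quinolone nitrogen swings through the plane of the ring system? Here is the drawing: `[CH3:3][c:6]1ccc[cH:2][c:7]1-[n:8]1[c:9]2c(cc(c(N3CCN(C)CC3)[cH:4]2)F)c(c(C(=O)O)[cH:10]1)=O`

The moving part is the N8-C7 bond, which joins the ring nitrogen of the quinolone core to the benzene ring with its methyl group. The step is a turn about the bond that joins two aromatic rings, through the flat form. Around N8-C7, C10 bears a hydrogen, C9 belongs to a fused ring, C2 bears a hydrogen and C6 bears a methyl group. Elsewhere on the core sit a fluorine, a carboxylic acid and a methylpiperazine ring, and I am leaving those aside in these notes. The neural network potential OrbMol v2 produced geometries and energies.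

The forecaster started from the nitrogen: its lone pair was already committed to the electron-poor quinolone ring, so overlap with the aryl ring stood to gain little, and bulk had to decide the matter. That pointed to a start with the rings roughly at right angles, tilted only a little by the uneven groups beside the bond. In the flat form the forecaster saw both contacts tighten at once: the methyl on C6 pushed into H10, while H2 ran into H4, which was buttressed by the neighbouring piperazine-bearing carbon and could not bend away easily. This passage looked like the gentler of the pair, as the methyl went past the open hydrogen on C10 rather than the peri hydrogen, yet the short bond between N8 and C7 tightened both contacts and the flat form won back little overlap. Some relief seemed available from opening the angles at N8 and C7, bending the aryl ring and turning the methyl until H3 straddled H10. The forecaster therefore placed the barrier well under a true double-ortho clash but over a simple methylated biaryl.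

Now the calculation, starting with the geometry. At the top C9 faces C2 and C10 faces C6. The twist about N8-C7 is about 85° at the outset, 8° at the top and about 90° at the finish. On the twist at the start the forecaster said 82°, which is about 3° too narrow. The torsion C9-N8-C7-C6 measures 164° at the top. For the bookkeeping, N8-C7 is 1.44 Å at all three points. The angle N8-C7-C6 is 119° at the outset, 123° at the top and 119° at the finish. Next come the named hydrogens to watch. At the top, where C9 meets C2, H4···H2 is down to 1.90 Å. On the edge where C10 faces C6, the closest contact at the top is H10···H3 at 1.93 Å.

Energy comes last in these notes. The potential was trained to match ωB97M-V with def2-TZVPD. All the labels stay as drawn for this part. Barriers start from the starting minimum, as gas-phase electronic energy. The whole passage costs a climb of 23.7 kcal/mol to the saddle point. The path started from a single initial conformer. The guess for the barrier, 14.0 kcal/mol, ended up 9.7 kcal/mol too low. The end minus the start comes to 0.5 kcal/mol, and the two count as level. The passage with C9 facing C6 was not computed.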